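Take the labelled reaction, `Fc1ccccc1[C@@H:4]([CH:6]=[CH2:5])[S:7][C:2]#[N:1]>>Fc1ccccc1/[CH:4]=[CH:6]/[CH2:5][N:1]=[C:2]=[S:7]`, and start with what sits around the reacting atoms. C4 carries a fluorophenyl ring, with the fluorine ortho to C4, plus a hydrogen, S7 and the vinyl group made of C6 and C5. C5 is a methylene end. S7 holds the cyano group, in which C2 is triple-bonded to N1.

As drawn, from left to right, this step is a [3,3]-sigmatropic rearrangement of an allylic cyanate or thiocyanate to an isocyanate or isothiocyanate.

What has to change? N1-C5 forms and S7-C4 breaks, and the reacting atoms form a ring of six atoms at the transition state. C6-C5 drops to a single bond, while C4-C6 rises to a double bond. C2-S7 also rises to a double bond, while N1-C2 drops from a triple to a double bond.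

What would you guess from the structures alone? The forecaster reasoned that the aryl ring on C4 would stabilise positive charge developing at that carbon. It expected the barrier to be lowered somewhat on that account. The forecaster judged that a weak sulfur-carbon bond was being traded for a stronger carbon-nitrogen bond. It expected the new conjugation between the aryl ring and the alkene to help as well, so the step should release energy.

How high is the barrier, then? First, fix what you are counting. Unless something else is named, barriers are counted from the reactant at its lowest located minimum and given in electronic energy, in the gas phase, at ωB97M-V/def2-TZVP//B3LYP-D3(BJ)/def2-SVP. The calculation gives a 22.7 kcal/mol barrier in electronic energy above the reactant at its lowest located minimum at ωB97M-V/def2-TZVP//B3LYP-D3(BJ)/def2-SVP in the gas phase. The blind forecast of 22.0 kcal/mol for the barrier in electronic energy above the reactant at its lowest located minimum at ωB97M-V/def2-TZVP//B3LYP-D3(BJ)/def2-SVP in the gas phase came out 0.7 kcal/mol too low, which counts as a hit.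

From where do you count, though? The path has a minimum of its own at the reactant end. Counted from there, the step shows a 22.5 kcal/mol barrier in electronic energy above the minimum at the reactant end of the path at ωB97M-V/def2-TZVP//B3LYP-D3(BJ)/def2-SVP in the gas phase.

Now keep the geometries and change the method. The barrier in electronic energy above the reactant at its lowest located minimum in the gas phase, always with the saddle point and the minima on both sides as optimised at B3LYP-D3(BJ)/def2-SVP, comes to 12.4 kcal/mol at B3LYP-D3(BJ)/def2-SVP, 21.3 kcal/mol at M06-2X/6-311+G(d,p), 16.6 kcal/mol at PBE0-D3(BJ)/def2-TZVP and 22.7 kcal/mol at ωB97M-V/def2-TZVP. Take the geometry's own level as your yardstick. With B3LYP-D3(BJ)/def2-SVP as the reference, M06-2X/6-311+G(d,p)//B3LYP-D3(BJ)/def2-SVP gives a barrier, counted from the reactant at its lowest located minimum, that is 8.9 kcal/mol higher, in electronic energy in the gas phase. Now the other comparison, on the same reference. With B3LYP-D3(BJ)/def2-SVP as the reference, PBE0-D3(BJ)/def2-TZVP//B3LYP-D3(BJ)/def2-SVP gives a barrier, counted from the reactant at its lowest located minimum, that is 4.2 kcal/mol higher, in electronic energy in the gas phase.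

And where does the step lead? The path ends with a reaction energy of -16.2 kcal/mol in electronic energy between the minima at the two ends of the path at B3LYP-D3(BJ)/def2-SVP in the gas phase. Its two ends stand at a reaction energy of -7.1 kcal/mol in electronic energy between the minima at the two ends of the path at ωB97M-V/def2-TZVP//B3LYP-D3(BJ)/def2-SVP in the gas phase. The calculation closes with a reaction energy of -7.8 kcal/mol in electronic energy between the reactant and the product, each at its lowest located minimum at ωB97M-V/def2-TZVP//B3LYP-D3(BJ)/def2-SVP in the gas phase. The blind forecast of -9.0 kcal/mol for the reaction energy in electronic energy between the reactant and the product, each at its lowest located minimum at ωB97M-V/def2-TZVP//B3LYP-D3(BJ)/def2-SVP in the gas phase came out 1.2 kcal/mol too low, which counts as a hit.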